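The forecaster reasoned that two polarised double bonds meeting corner to corner should close a small ring in a dipolar way. I start from that thought and go over the structures myself.

I have `CC(N)=O` and `NC(N)=NO`. The labelled reaction is `N[C:8](N)=[N:7]O.C[C:9](N)=[O:6]>>C[C@:9]1(N)[O:6][C:8](N)(N)[N:7]1O`. For the names, partner A is `C[C:9](N)=[O:6]`, which bears O6 and C9, and partner B is `N[C:8](N)=[N:7]O`, which bears N7 and C8. I read the drawn changes. C9-N7 forms. O6-C8 forms. C9-O6 drops to a single bond, and C8-N7 drops to a single bond. The product ring as drawn has four atoms. C9 ends with four different neighbours, a methyl group, an amino group, O6 and N7. C8 keeps its two amino groups. N7 keeps its hydroxyl group.

Now the reasoning behind the guesses. The forecaster reasoned that N7 has a lone pair and should be made more nucleophilic by the neighbouring hydroxyl oxygen. It reasoned that C9 should be the readier of the two carbons to take a nucleophile. So the nitrogen-to-carbon bond was expected to be close to complete at the saddle point. The forecaster thought O6 a weak nucleophile. It reasoned that C8 should be reluctant to accept one because two amino groups flank it. The oxygen-to-carbon bond was therefore expected to be still long at the saddle point.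

On the energy, the forecaster argued that both partners would give up their delocalisation. It expected only a small ring in return, with a weak nitrogen-oxygen substituent on it. The forecaster concluded that the product would probably lie above the reactant complex. It inferred that the transition state should then be late. With nothing at hand to shuttle a proton and soften the charge separation, it expected a costly step.

I commit to that picture and go to the calculation. Geometry comes before energy. The optimised saddle point has its reacting atoms in a ring of four atoms, and it has C9-N7 at 1.61 Å at the transition state. For this bond, the forecast of 1.75 Å for C9-N7 is 0.14 Å longer than the calculated value and counts as a hit. I move to the other new bond. The same structure puts O6-C8 at 2.12 Å. The forecast of 2.00 Å for O6-C8 is 0.12 Å shorter than the calculated value and counts as a hit.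

Next I ask how far each bond has come. I need a convention here: bond orders are Wiberg bond orders in the IAO basis and charges are IAO charges, at B3LYP-D3(BJ)/def2-SVP. In the calculation, C9-N7 stands at 80% of its change in bond order at the transition state, and O6-C8 stands at 24% of its change in bond order. I also note that on average the two forming bonds stand at 52% of their change in bond order. As to where the saddle point lies on the path, the blind forecast that the transition state would be late does not hold: the saddle point is central.

What does the charge do? I look at O6. The analysis finds O6 with a charge of -0.51 e at the reactant end of the path and O6 with a charge of -0.71 e at the transition state. Between the molecules, partner A has taken up 0.39 e of charge at the transition state.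

Now the cost. One convention again: energies are given in electronic energy at ωB97M-V/def2-TZVP//B3LYP-D3(BJ)/def2-SVP in the gas phase, unless something else is named, and a barrier is counted from the complex of the two partners. I take the ends of the path, where the computed result is a reaction energy of 28.9 kcal/mol in electronic energy between the minima at the two ends of the path at ωB97M-V/def2-TZVP//B3LYP-D3(BJ)/def2-SVP in the gas phase. I split the climb into its parts. The 31.4 kcal/mol of electronic energy to distort partner A, the 25.6 kcal/mol of electronic energy to distort partner B and the electronic interaction energy of -18.4 kcal/mol between them add up to the barrier of 38.6 kcal/mol in electronic energy above the separated molecules at B3LYP-D3(BJ)/def2-SVP in the gas phase. That was a different starting point, which I keep apart. The number I was after is the climb from the complex. The step has a barrier of 51.4 kcal/mol in electronic energy above the complex of the two partners at ωB97M-V/def2-TZVP//B3LYP-D3(BJ)/def2-SVP in the gas phase. Against that number, the blind forecast of 41.0 kcal/mol for the barrier in electronic energy above the complex of the two partners at ωB97M-V/def2-TZVP//B3LYP-D3(BJ)/def2-SVP in the gas phase lies 10.4 kcal/mol under the calculated value.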